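I need two bond changes in `CCCc1cc[c:8]([O:5][C:3](OC)=[S:4])cc1>>CCCc1cc[c:8]([S:4][C:3](OC)=[O:5])cc1`: C8-S4 forms and C8-O5 breaks. C8 is a ring carbon, and the aryl group moves from O5 to S4. C3 stays bonded to both of those atoms. O5-C3 rises to a double bond. C3-S4 drops to a single bond. The methoxy group stays on C3, and the propyl group stays on the ring. The step drawn here, read from left to right, is a 1,3 shift of an aryl group from oxygen to sulfur in O-aryl thiono compounds.

Now I fix the geometry. The saddle point and the minima on both sides were optimised at B3LYP-D3(BJ)/def2-SVP. Every other level I use is a single point on those structures. Three things are open. How high is the saddle point over the reactant? How far does that number differ from level to level? What reaction energy comes with each level?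

I begin with the level of the geometry. What follows is electronic energy at B3LYP-D3(BJ)/def2-SVP in the gas phase, with each barrier counted from the reactant at its lowest located minimum, wherever nothing else is named. For this shift, the calculation finds a 44.4 kcal/mol barrier above the reactant at its lowest located minimum, in electronic energy at B3LYP-D3(BJ)/def2-SVP in the gas phase. That is my reference. I take the other levels by name, one functional after another, one basis set after another. The opening single point gives a 44.0 kcal/mol barrier above the reactant at its lowest located minimum, in electronic energy at B3LYP/6-31G(d)//B3LYP-D3(BJ)/def2-SVP in the gas phase. Then comes a 42.3 kcal/mol barrier above the reactant at its lowest located minimum, in electronic energy at B3LYP-D3(BJ)/def2-TZVP//B3LYP-D3(BJ)/def2-SVP in the gas phase. Next comes a 45.5 kcal/mol barrier above the reactant at its lowest located minimum, in electronic energy at PBE0-D3(BJ)/def2-SVP//B3LYP-D3(BJ)/def2-SVP in the gas phase. The closing one gives a 49.2 kcal/mol barrier above the reactant at its lowest located minimum, in electronic energy at M06-2X/6-31G(d)//B3LYP-D3(BJ)/def2-SVP in the gas phase.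

Now the other end of the path. I keep the order and write down each value for the product against the reactant. My reference here is a -13.3 kcal/mol reaction energy between the reactant and the product, each at its lowest located minimum, in electronic energy at B3LYP-D3(BJ)/def2-SVP in the gas phase. The opening single point gives a -12.9 kcal/mol reaction energy between the reactant and the product, each at its lowest located minimum, in electronic energy at B3LYP/6-31G(d)//B3LYP-D3(BJ)/def2-SVP in the gas phase. Then comes a -16.1 kcal/mol reaction energy between the reactant and the product, each at its lowest located minimum, in electronic energy at B3LYP-D3(BJ)/def2-TZVP//B3LYP-D3(BJ)/def2-SVP in the gas phase. Next comes a -13.4 kcal/mol reaction energy between the reactant and the product, each at its lowest located minimum, in electronic energy at PBE0-D3(BJ)/def2-SVP//B3LYP-D3(BJ)/def2-SVP in the gas phase. The closing one gives a -12.1 kcal/mol reaction energy between the reactant and the product, each at its lowest located minimum, in electronic energy at M06-2X/6-31G(d)//B3LYP-D3(BJ)/def2-SVP in the gas phase.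

One question is left: how far does each barrier sit from my reference? I go through the levels once more, in that order. Taking them in turn, set against B3LYP-D3(BJ)/def2-SVP, B3LYP/6-31G(d)//B3LYP-D3(BJ)/def2-SVP moves the barrier, counted from the reactant at its lowest located minimum, by 0.4 kcal/mol: the two values count as about the same; both barriers are in electronic energy in the gas phase. Then, set against B3LYP-D3(BJ)/def2-SVP, B3LYP-D3(BJ)/def2-TZVP//B3LYP-D3(BJ)/def2-SVP lowers the barrier, counted from the reactant at its lowest located minimum, by 2.1 kcal/mol; both barriers are in electronic energy in the gas phase. Next, set against B3LYP-D3(BJ)/def2-SVP, PBE0-D3(BJ)/def2-SVP//B3LYP-D3(BJ)/def2-SVP raises the barrier, counted from the reactant at its lowest located minimum, by 1.1 kcal/mol; both barriers are in electronic energy in the gas phase. Finally, set against B3LYP-D3(BJ)/def2-SVP, M06-2X/6-31G(d)//B3LYP-D3(BJ)/def2-SVP raises the barrier, counted from the reactant at its lowest located minimum, by 4.8 kcal/mol; both barriers are in electronic energy in the gas phase.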